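Let us put the step on the board: `[H]/N=[CH:7]/[CH:2]=[C:4](C)C>>C[CH:4](C)[CH:2]=[C:7]=N`. The forecaster thought this was a hydrogen shift across three carbons, with H7 travelling from C7 to C4. We can read the rest off the drawing. On the left, C7 bears H7 and a double bond to nitrogen. C7 is joined to C2, and C2 has a double bond to C4, which carries two methyl groups. On the right, the former H7 stands on C4, and C7 has double bonds to C2 and to nitrogen. So C4-H7 forms and C7-H7 breaks, while C2-C7 rises to a double bond and C4-C2 drops to a single bond.

Now let us follow the forecaster from those structures. The forecaster judged such a shift to be disfavoured by orbital symmetry. It reasoned that H7 would have to bridge C7 and C4 in a strongly distorted electronic structure. The forecaster argued that the nitrogen would give no help because the hydrogen would be heading for a carbon end. The forecaster reasoned that simple hydrocarbons would be the right comparison, and it thought that nothing here would relieve their barriers. It expected a barrier in the range of those forbidden shifts. The bridging hydrogen should stand roughly equidistant from C7 and C4. The forecaster expected the cumulated product to be less stable than the conjugated reactant. It reasoned that this would leave the forming C4-H7 slightly shorter than the breaking C7-H7. The forecaster concluded that the transition state would be central because the heavy atoms would stand roughly halfway between the two bonding patterns.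

Now we turn to the calculation. There, C7, C2, C4 and H7 form a ring of four atoms at the transition state. The optimised saddle has a single imaginary frequency of 1513i cm-1. How is that motion shared out between the two bonds to the migrating hydrogen? C7-H7 makes up 48% of the stretching of the two forming and breaking bonds in the imaginary mode, and C4-H7 makes up 52% of the stretching of the two forming and breaking bonds in the imaginary mode.

Let us take the bond that breaks and write down its lengths: the calculation has C7-H7 at 1.11 Å at the reactant end of the path and C7-H7 at 1.37 Å at the transition state. The forecast of 1.46 Å for C7-H7 was 0.09 Å too long, which counts as a hit. For the bond that forms, the optimised structures give C4-H7 at 1.10 Å at the product end of the path and C4-H7 at 1.57 Å at the transition state. The forecast of 1.44 Å for C4-H7 was 0.13 Å too short. The guess that the forming C4-H7 would be slightly shorter than the breaking C7-H7 does not hold: it is the longer bond at the transition state.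

Now for the height of the climb, and we need a convention on the board before we write it down. What follows is electronic energy at ωB97M-V/def2-TZVP on geometries from B3LYP-D3(BJ)/def2-SVP in the gas phase wherever nothing else is named, with each barrier counted from the minimum at the reactant end of the path. Keeping the structures of the saddle point and of the minima on both sides as B3LYP-D3(BJ)/def2-SVP gave them, the barrier in electronic energy above the minimum at the reactant end of the path in the gas phase is 78.0 kcal/mol at B3LYP-D3(BJ)/def2-SVP, 81.6 kcal/mol at M06-2X/def2-TZVP and 81.1 kcal/mol at ωB97M-V/def2-TZVP. The blind forecast of 75.0 kcal/mol for the barrier in electronic energy above the minimum at the reactant end of the path at ωB97M-V/def2-TZVP//B3LYP-D3(BJ)/def2-SVP in the gas phase was 6.1 kcal/mol too low.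

We need one more convention before we look at the electrons. Bond orders are Wiberg bond orders in the IAO basis and charges are IAO charges, at B3LYP-D3(BJ)/def2-SVP. The atom in motion carries 0.09 e on H7 at the reactant end of the path and 0.06 e on H7 at the transition state. The carbon it leaves has 0.04 e on C7 at the reactant end of the path and 0.10 e on C7 at the transition state. The carbon that receives it has 0.06 e on C4 at the reactant end of the path and 0.09 e on C4 at the transition state.

What does the path look like as a whole? Along the path the bonds change in one stage, and along the path C7-H7 and C4-H7 change together. At the saddle itself we can now write the bonds to the migrating atom side by side, with a C7-H7 bond order of 0.51 at the transition state and a C4-H7 bond order of 0.37. In the carbon frame we find a C2-C7 bond order of 1.53 and a C4-C2 bond order of 1.25. Measured between the two ends of the path, C7-H7 has made 45% of its change in bond order, and C4-H7 has made 40% of its change in bond order. On average the two forming and breaking bonds stand at 42% of their change in bond order. The blind forecast that the transition state would be central holds: the saddle point is central.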